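`[H]/N=[C:1](\N)[NH:6][CH2:7][NH2:8]`

The drawing puts an imino group and an amino group on C1, a third nitrogen, N6, between C1 and the methylene carbon C7, and a terminal amino group, N8, on C7: `[H]/N=[C:1](\N)[NH:6][CH2:7][NH2:8]>>[NH:6]=[CH2:7].N=[C:1](N)[NH2:8]`. The bonds that change in this step: a carbon-nitrogen bond forms, two carbon-nitrogen bonds break and a carbon-nitrogen single bond becomes a double bond; the members of its class, steps that start from one molecule, drawn from a public data set and recomputed here, share this pattern. Membership goes by the changing bonds and by which of them share an atom, not by what else the molecule bears; the largest member has 10 non-hydrogen atoms. The reactant `[H]/N=[C:1](\N)[NH:6][CH2:7][NH2:8]` is a guanidine with an aminomethyl group on N6, a single molecule in which N6 carries one hydrogen and links the guanidine carbon C1 to C7, while C7 carries two hydrogens and N8 two. Four atoms take part in the bond changes: C1, N6, C7 and N8. C1 and N8 stand unbonded in the reactant, and the chain between them runs through N6 and C7. C1-N8 forms as a new bond, N6-C1 breaks, C7-N8 breaks, and C7-N6 rises to a double bond. At the saddle point these reacting atoms form a ring of four atoms. The one molecule gives two: methanimine, `[CH2:7]=[NH:6]`, in which N6 is doubly bonded to the methylene end C7, and guanidine, `N=[C:1](N)[NH2:8]`, whose carbon C1 now bears N8 as an amino group. B3LYP-D3(BJ)/def2-SVP, gas phase, for energies, geometries and harmonic frequencies alike; in this class one molecule passes through the saddle point, and both barriers count from the minimum at the reactant end of the path. No vibration is ever at rest; what all of them keep at absolute zero is the zero-point energy, and its change enters the barrier. -1.4 kcal/mol: that is the correction of this step, whose barrier is 62.2 kcal/mol in electronic energy and 60.8 kcal/mol with zero-point energy. Four in five of 156 counted steps of the class show a correction from -3.6 kcal/mol to -1.6 kcal/mol, median -2.5 kcal/mol; this step's correction lies over that range. For a further step of the class: its electronic barrier less 2.5 kcal/mol, margin 1.1 kcal/mol: enough in at least four of five counted steps. Checked on this step itself: 59.7 kcal/mol from the rule, 60.8 kcal/mol from the calculation, a distance of 1.1 kcal/mol, inside the margin; the margin is the greater distance from the median to an end of the range, so a step past the end nearer the median may still fall inside it.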